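Notes on `COC[NH2+:4][BH3-:1].C1CC([N:3]=[CH2:2])C1>>COC[NH:4][BH2:1].C1CC([NH:3][CH3:2])C1`: the bonds to track are H4-N4 and B1-H1, which break, and H4-N3 and H1-C2, which form. H4 moves from N4 to N3, and H1 moves from B1 to C2. C2-N3 drops to a single bond. N4 carries the methoxymethyl group and B1, and N3 carries the four-membered carbon ring.

As drawn, from left to right, this step is a transfer of two hydrogens from an amine borane to an imine.

There is one saddle point here, yet several correct numbers can be called its barrier. How high is it in each kind of energy, and where does the count start?

Convention for these notes: here the level is ωB97M-V/def2-TZVP//B3LYP-D3(BJ)/def2-SVP in the gas phase, energies are told in electronic energy and a barrier is measured from the separated molecules, save where something else is named. The bare electronic energy is the place to start, and the saddle point has a barrier that comes to 13.3 kcal/mol above the separated molecules, in electronic energy at ωB97M-V/def2-TZVP//B3LYP-D3(BJ)/def2-SVP in the gas phase.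

Zero-point energy is the vibrational energy that a molecule keeps even in its lowest vibrational state. Including it, the calculation arrives at a barrier that comes to 11.9 kcal/mol above the separated molecules, in electronic energy with zero-point energy at ωB97M-V/def2-TZVP//B3LYP-D3(BJ)/def2-SVP in the gas phase. Enthalpy is the next kind, with a barrier that comes to 11.2 kcal/mol above the separated molecules, in enthalpy at ωB97M-V/def2-TZVP//B3LYP-D3(BJ)/def2-SVP in the gas phase. Free energy then gives a barrier that comes to 24.7 kcal/mol above the separated molecules, in free energy (harmonic, 1 atm) at ωB97M-V/def2-TZVP//B3LYP-D3(BJ)/def2-SVP in the gas phase. Changing how the low modes are handled gives a barrier that comes to 25.5 kcal/mol above the separated molecules, in free energy (low modes after Grimme, 1 atm) at ωB97M-V/def2-TZVP//B3LYP-D3(BJ)/def2-SVP in the gas phase.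

The standard state is the remaining switch. The harmonic treatment then has a barrier that comes to 22.8 kcal/mol above the separated molecules, in free energy (harmonic, 1 M) at ωB97M-V/def2-TZVP//B3LYP-D3(BJ)/def2-SVP in the gas phase, and the Grimme treatment has a barrier that comes to 23.6 kcal/mol above the separated molecules, in free energy (low modes after Grimme, 1 M) at ωB97M-V/def2-TZVP//B3LYP-D3(BJ)/def2-SVP in the gas phase.

Every count so far began at the separated molecules. The two partners also form a complex, and that gives a second zero. Counted from there, the saddle point has a barrier that comes to 22.6 kcal/mol above the complex of the two partners, in electronic energy at ωB97M-V/def2-TZVP//B3LYP-D3(BJ)/def2-SVP in the gas phase. The free-energy version is a barrier that comes to 22.7 kcal/mol above the complex of the two partners, in free energy (harmonic, 1 M) at ωB97M-V/def2-TZVP//B3LYP-D3(BJ)/def2-SVP in the gas phase.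

And at the geometry level, how far apart do the two zeros lie? Counted from the complex of the two partners the barrier in electronic energy at B3LYP-D3(BJ)/def2-SVP in the gas phase is 13.6 kcal/mol higher than counted from the separated molecules. One caution: in a basis of this size each partner borrows the other's basis functions once the two are close, which lowers the complex and the transition state by a few kcal/mol against the separated molecules (basis-set superposition).

Where does the step lead?

The path has a -25.2 kcal/mol reaction energy between the minima at the two ends of the path, in electronic energy at ωB97M-V/def2-TZVP//B3LYP-D3(BJ)/def2-SVP in the gas phase.

The step shows a -24.6 kcal/mol reaction energy between the minima at the two ends of the path, in electronic energy at B3LYP-D3(BJ)/def2-SVP in the gas phase.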